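Which bonds have to be made and broken here? Look at the reaction as drawn: `O=[N+]([O-])c1cccc(-c2cn[c:4]([N:3]=[N+:9]=[N-:7])[n:1]c2)c1>>O=[N+]([O-])c1cccc(-c2cn[c:4]3[n:3][n:9][n:7][n:1]3c2)c1`. One bond has to be made, N1-N7, and none has to be broken outright. So what does the new bond join?

Take the left side of the arrow. The pyrimidine ring carries the azide chain on C4, and that carbon stands between two ring nitrogens, N1 and an unlabelled one. The chain runs from C4 to N3, on to N9 and out to the end atom N7. As drawn, N9 bears a plus charge and N7 a minus charge. On the ring carbon opposite C4 sits a phenyl ring, with a nitro group meta to the link between the two rings.

Now the right side. N7 is bonded to N1, so the end of the chain is tied back to the ring that carries it. Count the atoms of the new ring: C4, N3, N9, N7, N1. That gives a five-membered ring of one carbon and four nitrogens, and it shares C4 and N1 with the six-membered ring. What becomes of the bonds already there? C4-N3 gains double-bond character, and N9-N7 drops in bond order. The formal charges on N9 and N7 are gone from the drawing, and N1 now has three neighbours. The phenyl ring and the nitro group keep all their bonds as drawn. Every atom of the reactant is still there, and the molecule has gained one ring.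

How high is the barrier to this ring closure?

No structure was relaxed in a solvent: each number there rests on single points at the gas-phase geometries and is set against the gas phase; energies are electronic, at B3LYP-D3(BJ)/def2-SVP, the barrier counted from the minimum at the reactant end of the path; 0.5 kcal/mol or less counts as about the same.

The calculation gives the ring closure a barrier of 25.3 kcal/mol in the gas phase.

The conductor-like model lowers the barrier by 2.3 kcal/mol in acetonitrile and lowers it by 1.1 kcal/mol in toluene.

SMD lowers the barrier by 3.3 kcal/mol in acetonitrile and lowers it by 1.8 kcal/mol in toluene.

Between the conductor-like model and SMD the barrier differs most for acetonitrile: by 1.0 kcal/mol, SMD's being the lower.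

By charge is meant the IAO charge.

The labelled atoms are the ring nitrogen N1, the ring carbon C4 and the three azide nitrogens N3, N9 and N7; at them N1-N7 forms, C4-N3 gains double-bond character and N9-N7 drops in bond order.

At the transition state the labelled atoms bear 0.38 e less charge, signs aside, than at the reactant end of the path.

Take 100 steps computed alike whose labelled atoms bear over 0.10 e less charge, signs aside, at the transition state: acetonitrile in the conductor-like model lowers the barrier in 31 of them, leaves it about the same in 36 and raises it in 33; this step is among the 31 with the lower barrier; in SMD acetonitrile lowers this step's barrier.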